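In `Clc1ccc([N:8]=[N+:9]=[N-:4])cc1` the azide chain of three nitrogen atoms hangs by N8 on a benzene ring that carries chlorine at the opposite position; N9 is the central, formally positive atom and N4 the terminal, formally negative one. In `C/[CH:2]=[CH:3]/C=O` the double bond C3-C2 bears a methyl group on C2 and the aldehyde group on C3, on opposite sides of the double bond as drawn. The product `C[C@H:2]1[N:4]=[N:9][N:8](c2ccc(Cl)cc2)[C@@H:3]1C=O` holds a ring of five atoms, in which N8 is joined to C3 and N4 to C2. Two bonds form, N8-C3 and N4-C2, and C3-C2 and N8-N9 each drop to a single bond. The nitrogen that carries the aryl group thus ends up next to the carbon that carries the aldehyde group. At the saddle point the reacting atoms form a ring of five atoms, and the aldehyde's carbonyl group is s-trans to the reacting double bond C3-C2.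

How high does this saddle point lie, and above what? The answer needs a convention: what follows is electronic energy at ωB97M-V/def2-TZVP on geometries from B3LYP-D3(BJ)/def2-SVP in the gas phase wherever nothing else is named, with each barrier counted from the separated molecules. On these terms the calculation gives a barrier of 19.4 kcal/mol in electronic energy above the separated molecules at ωB97M-V/def2-TZVP//B3LYP-D3(BJ)/def2-SVP in the gas phase.

From where else can the count begin? For two molecules that meet there is a second starting point, and from it the same saddle point shows a barrier of 24.7 kcal/mol in electronic energy above the complex of the two partners at ωB97M-V/def2-TZVP//B3LYP-D3(BJ)/def2-SVP in the gas phase. How far apart do the two zeros lie at the level of the geometries? There, counted from the complex of the two partners the barrier in electronic energy at B3LYP-D3(BJ)/def2-SVP in the gas phase is 7.1 kcal/mol higher than counted from the separated molecules. Keep basis-set superposition in mind: with a double-zeta basis, partners that sit close use each other's basis functions, so the complex and the saddle point both come out a few kcal/mol too low relative to the separated molecules.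

What do other levels make of the same geometries? Side by side, keeping the structures of the saddle point and of the minima on both sides as B3LYP-D3(BJ)/def2-SVP gave them, the barrier in electronic energy above the separated molecules in the gas phase is 12.8 kcal/mol at B3LYP-D3(BJ)/def2-SVP, 17.4 kcal/mol at B3LYP-D3(BJ)/def2-TZVP, 16.9 kcal/mol at ωB97X-D/def2-SVP, 21.6 kcal/mol at ωB97X-D/def2-TZVP and 19.4 kcal/mol at ωB97M-V/def2-TZVP. Each can be set against the geometry's own level. With the functional kept, going from B3LYP-D3(BJ)/def2-SVP to B3LYP-D3(BJ)/def2-TZVP//B3LYP-D3(BJ)/def2-SVP, in electronic energy in the gas phase, raises the barrier, counted from the separated molecules, by 4.6 kcal/mol. With the basis set kept, going from B3LYP-D3(BJ)/def2-SVP to ωB97X-D/def2-SVP//B3LYP-D3(BJ)/def2-SVP, in electronic energy in the gas phase, raises the barrier, counted from the separated molecules, by 4.1 kcal/mol. With both changed, going from B3LYP-D3(BJ)/def2-SVP to ωB97X-D/def2-TZVP//B3LYP-D3(BJ)/def2-SVP, in electronic energy in the gas phase, raises the barrier, counted from the separated molecules, by 8.8 kcal/mol.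

What remains is the medium around the molecules. For the first of the two continuum models, going from the gas phase to a conductor-like polarizable continuum model of toluene at B3LYP-D3(BJ)/def2-SVP, in electronic energy, raises the barrier, counted from the separated molecules, by 1.3 kcal/mol. For the second, going from the gas phase to a conductor-like polarizable continuum model of acetonitrile at B3LYP-D3(BJ)/def2-SVP, in electronic energy, raises the barrier, counted from the separated molecules, by 2.3 kcal/mol.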